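On seeing the structures, the forecaster thought of a sigmatropic shift in which six atoms pass their bonds round a ring. The starting material is `CC(C)(C)O[C@H:9]([O:4][CH:5]=[CH2:7])[CH:8]=[CH2:3]` and the product is `CC(C)(C)O/[CH:9]=[CH:8]\[CH2:3][CH2:7][CH:5]=[O:4]`. Reading the two drawings side by side, C7-C3 forms and O4-C9 breaks. C5-O4 rises to a double bond, which gives the aldehyde, and C9-C8 rises to a double bond, which gives the new enol ether. C7-C5 drops to a single bond, and C8-C3 drops to a single bond as well. The tert-butoxy group stands on C9, the carbon that parts from O4.

The forecaster reasoned that both main changes would happen within one transition state, with partial bonds at both ends of the ring. It thought that positive charge would build on C9 as its bond to O4 stretched, and that the neighbouring ether oxygen would feed electrons into that carbon. The forecaster concluded that the breaking bond should therefore be stretched somewhat beyond what a plain system would show. It reasoned that the forming bond would stay long too, because the two fragments would be only weakly coupled. As to the energy, the forecaster argued that the alkoxy group should take something off the barrier. It also argued that the boat arrangement should cost something against a chair, so that the two effects would roughly cancel. With both bonds pictured as roughly midway, the forecaster judged that the transition state would be central.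

Now to the calculation, taking geometry before energy. The reacting atoms form a ring of six atoms at the saddle point, in the boat shape. The new carbon-carbon bond is the natural place to start, and the optimised structure has a C7-C3 distance of 2.53 Å at the transition state. The forecast of 2.35 Å for C7-C3 came out 0.18 Å too short. In the product this contact settles to a C7-C3 distance of 1.54 Å at the product end of the path. The carbon-oxygen bond starts from an O4-C9 distance of 1.43 Å at the reactant end of the path. At the top of the path the same pair of atoms shows an O4-C9 distance of 2.08 Å at the transition state. On this second distance, the forecast of 2.15 Å for O4-C9 came out 0.07 Å too long, which counts as a hit.

Distances alone do not tell how much bonding is present, and bond orders help here. A word on definitions: charges are IAO charges and bond orders are Wiberg bond orders in the IAO basis, at B3LYP-D3(BJ)/def2-SVP. By that count, O4-C9 has made 69% of its change in bond order at the transition state, while C7-C3 has made 24% of its change in bond order. The forecaster had pictured both bonds as roughly midway, but by this measure O4-C9 lies past that point and C7-C3 falls short of it. The calculation also finds that on average the two forming and breaking bonds stand at 47% of their change in bond order. Regarding where the saddle point lies along the path, the blind forecast that the transition state would be central holds: the saddle point is central.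

The charge on the departing oxygen can be followed as well. The reactant has -0.36 e on O4 at the reactant end of the path, and the saddle point has -0.49 e on O4 at the transition state.

What remains is the height of the climb and what the reaction gives back. For the energies, what follows is electronic energy at ωB97X-D/def2-SVP on geometries from B3LYP-D3(BJ)/def2-SVP in the gas phase wherever nothing else is named, with each barrier counted from the minimum at the reactant end of the path. From one end of the path to the other, the computed change is a reaction energy of -18.6 kcal/mol in electronic energy between the minima at the two ends of the path at ωB97X-D/def2-SVP//B3LYP-D3(BJ)/def2-SVP in the gas phase. A polar surrounding was tried too: going from the gas phase to the SMD (solvation model based on density) continuum model of acetonitrile at B3LYP-D3(BJ)/def2-SVP, in electronic energy, lowers the barrier, counted from the reactant at its lowest located minimum, by 1.8 kcal/mol. The functional matters to the number obtained, and one of the other methods tested yields a barrier of 24.9 kcal/mol in electronic energy above the minimum at the reactant end of the path at B3LYP-D3(BJ)/def2-SVP in the gas phase. The reference method gives a barrier of 32.5 kcal/mol in electronic energy above the minimum at the reactant end of the path at ωB97X-D/def2-SVP//B3LYP-D3(BJ)/def2-SVP in the gas phase. The blind forecast of 31.0 kcal/mol for the barrier in electronic energy above the minimum at the reactant end of the path at ωB97X-D/def2-SVP//B3LYP-D3(BJ)/def2-SVP in the gas phase came out 1.5 kcal/mol too low, which counts as a hit.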